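Student: How high is the barrier of this step, and how much does the number differ from one level of theory to another?

Tutor: Let us start with the drawing, `COC(OC)[C:4]#[N+:6][S-:8].C[C:3]#[C:9]C(F)F>>COC(OC)[c:4]1[n:6][s:8][c:9](C(F)F)[c:3]1C`. On the left, C4 carries a carbon with two methoxy groups on it. C4 is tied by a triple bond to N6, which is formally positive and is bonded to the formally negative S8. In the alkyne, C3 bears a methyl group and C9 bears a difluoromethyl group. Now look at the right-hand side. C4-C3 is a new bond and S8-C9 is a new bond, and the atoms C4, N6, S8, C9 and C3 make up the ring of the product. Each group stays on its atom: the carbon with the two methoxy groups on C4, the methyl group on C3 and the difluoromethyl group on C9.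

As drawn, from left to right, this step is a 1,3-dipolar cycloaddition of a nitrile sulfide to an alkyne.

The saddle point and the minima on both sides were optimised at B3LYP-D3(BJ)/def2-SVP, and each of the other levels is a single point on those structures. That leaves three questions for you to keep in mind. How high is the barrier at the level of the geometry? What do the other levels give for this saddle point? And how far does each of them stand from the level of the geometry?

Here is the convention for what comes next: barriers are counted from the complex of the two partners; unless something else is named they are given in electronic energy, in the gas phase, at B3LYP-D3(BJ)/def2-SVP. The calculation finds a 16.1 kcal/mol barrier in electronic energy above the complex of the two partners at B3LYP-D3(BJ)/def2-SVP in the gas phase. The first of the single points yields an 18.0 kcal/mol barrier in electronic energy above the complex of the two partners at B3LYP/6-31G(d)//B3LYP-D3(BJ)/def2-SVP in the gas phase. Next comes a 17.2 kcal/mol barrier in electronic energy above the complex of the two partners at ωB97M-V/def2-TZVP//B3LYP-D3(BJ)/def2-SVP in the gas phase.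

Now turn to the far end of the path, the ring as drawn on the right. For the reaction as a whole, the optimised structures have a -71.8 kcal/mol reaction energy in electronic energy between the minima at the two ends of the path at B3LYP-D3(BJ)/def2-SVP in the gas phase. The first of the single points yields a -70.1 kcal/mol reaction energy in electronic energy between the minima at the two ends of the path at B3LYP/6-31G(d)//B3LYP-D3(BJ)/def2-SVP in the gas phase. Next comes a -80.9 kcal/mol reaction energy in electronic energy between the minima at the two ends of the path at ωB97M-V/def2-TZVP//B3LYP-D3(BJ)/def2-SVP in the gas phase.

That brings us back to your question about the barrier, and we can take the levels in the same order. Going from B3LYP-D3(BJ)/def2-SVP to B3LYP/6-31G(d)//B3LYP-D3(BJ)/def2-SVP, in electronic energy in the gas phase, raises the barrier, counted from the complex of the two partners, by 1.8 kcal/mol. Then, going from B3LYP-D3(BJ)/def2-SVP to ωB97M-V/def2-TZVP//B3LYP-D3(BJ)/def2-SVP, in electronic energy in the gas phase, raises the barrier, counted from the complex of the two partners, by 1.1 kcal/mol.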